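`[CoH:3]<-1(<-[C-]#[O+])(<-[C-]#[O+])(<-[C-:4]#[O+])<-[CH2:1]=[CH:2]1Cn1c2c(cccc2)c(C(c2sccn2)=O)c1`

The indole carrying its thiazolyl ketone stays the same on both sides of this step, hanging from C2 by a methylene link. Here is the step, from the cobalt hydride alkene complex to the cobalt alkyl: `[CoH:3]<-1(<-[C-]#[O+])(<-[C-]#[O+])(<-[C-:4]#[O+])<-[CH2:1]=[CH:2]1Cn1c2c(cccc2)c(C(c2sccn2)=O)c1>>[Co:3](<-[C-:4]#[O+])([CH2:1][CH2:2]Cn1cc(c2ccccc21)C(=O)c1nccs1)(<-[C-]#[O+])<-[C-]#[O+]`. What happens here is an insertion of an alkene into a cobalt-hydrogen bond that gives the linear alkyl. An arrow marks a ligand atom that lends electrons to the metal, and neighbouring carbons with arrows are held side-on as one unit. At the start Co3 carries three carbon monoxide ligands, beside H3 and the alkene C1-C2. Both energies and geometries are those of OrbMol v2, a neural network potential; OrbMol v2 was fitted to ωB97M-V/def2-TZVPD, and a small network trained at that level on similar steps corrected both geometries and energies. All three points were calculated as singlets.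

The forecaster was given the drawing, the kind of step, the method and a note on the starting form, and no number. The forecaster reasoned that the indole and its ketone sat well away from the changing bonds and would act as little more than a mild alkyl substituent on C2, with scant electronic influence. It judged that the alkene had to turn until C1, C2, Co3 and H3 were nearly coplanar, at some cost, as back-donation into the alkene weakened while the carbonyls competed for the same density. It reasoned that the weak, mobile hydride would still migrate easily, and it expected a moderate barrier that included the turning penalty and the hindrance of delivering hydrogen to the substituted carbon C2. It expected the product, an unsaturated alkyl tricarbonyl, to lose the alkene's donation, gain a strong Co3-C1 bond and recover some stability through an agostic contact, for a mildly downhill change. From an easy, slightly exothermic step it reasoned that the saddle point would come early to central, with the hydride only starting across to C2, Co3-H3 stretched a little and C2-H3 still long.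

The measure is gas-phase electronic energy, from the starting form. The calculation returns a 7.8 kcal/mol barrier. One initial conformer underlies the barrier. The guess for the barrier, 10.5 kcal/mol, was 2.7 kcal/mol too high. Counted from the start, the final form is 2.5 kcal/mol lower, which leaves 10.3 kcal/mol for the reverse step. The guess for the end minus the start, -5.0 kcal/mol, was 2.5 kcal/mol too low. Zero-point energy is not part of the electronic energies, while a hydrogen moves in this step.

Now the atoms themselves. C2-H3 forms while Co3-H3 and Co3-C2 turn into an agostic contact. C2-H3 passes from 1.65 Å at the saddle to 1.17 Å after the step. On C2-H3 in the transition structure the forecaster offered 1.70 Å, which is 0.05 Å too long. Co3-H3 is 1.47 Å before the step, 1.49 Å at the transition state and 1.76 Å after the step. For Co3-H3 at the saddle the guess was 1.51 Å, 0.02 Å too long. Before the step Co3-C2 is 2.09 Å, at the saddle point 2.12 Å, after the step 2.23 Å. The alkene carbons and the metal's other contacts come next. At the transition state C2-C1 comes to 1.40 Å; it is 1.39 Å before the step and 1.50 Å after the step, and Co3-C1 is 2.05 Å in the transition state and 1.96 Å after the step. Co3-C4 is 1.80 Å at the transition state, against 1.84 Å before the step and 1.78 Å after the step. On Co3, C4 starts opposite H3, and at the end it stands beside H3. The alkene starts turned across the bond from Co3 to H3 and has not fully lined up at the saddle point. The angle C1-Co3-H3 measures 86° at the saddle, and at the transition state the angle Co3-H3-C2 comes to 85°. At the end H3 and C2 are held by Co3 in an agostic contact that is not drawn.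

For anyone planning around this cobalt complex, keep the boundaries in view. Forms with the ligands rearranged were not computed. No other reactive group of the molecule was tried. Just this one step of the cycle was computed. Which carbon ends on cobalt was set by the drawing and not found by the calculation.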